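What sits at the reacting atoms of `[CH2:2]=[CH:9][CH:8]=[O:1].CO[C:6]1=[CH:3]CCCC1>>CO[C@@:6]12CCCC[C@@H:3]1[CH2:2][CH:9]=[CH:8][O:1]2`? In `[CH2:2]=[CH:9][CH:8]=[O:1]` the oxygen O1 is doubly bonded to C8, C8 is joined to C9, and C9 is doubly bonded to the methylene end C2. In `CO[C:6]1=[CH:3]CCCC1` a methoxy group sits on C6, C6 is doubly bonded to C3, and both carbons belong to a ring of six atoms. Two bonds form, C2-C3 and O1-C6. C9-C8 rises to a double bond, while C2-C9, C8-O1 and C3-C6 each drop to a single bond.

What kind of step is this? The step drawn here, read from left to right, is a hetero-Diels-Alder reaction of a heterodiene with an alkene. The ring that holds the reacting double bond sits under the diene's two inner atoms, and the group on that ring's reacting carbon points away from them.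

What would one expect from these structures? The forecaster reasoned that the methoxy group would make the C3-C6 double bond electron rich and the enal the electron-poor partner. That match should lower the barrier, and only one new bond should need to be largely made at the saddle point. Against that, the forecaster argued that C6 would have to become a fully substituted carbon. The forecaster concluded that a balance of these pushes would settle the barrier. For the reaction energy, the forecaster reasoned that turning two pi bonds into two sigma bonds would release much energy. It thought that losing the strong carbonyl pi bond would hold that release back. A moderately exothermic outcome was expected.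

How high is the barrier? What follows is electronic energy at ωB97M-V/def2-TZVP on geometries from B3LYP-D3(BJ)/def2-SVP in the gas phase, with each barrier counted from the separated molecules, wherever nothing else is named. The calculation gives a barrier of 19.3 kcal/mol in electronic energy above the separated molecules at ωB97M-V/def2-TZVP//B3LYP-D3(BJ)/def2-SVP in the gas phase. On the height of this climb, the blind forecast of 22.0 kcal/mol for the barrier in electronic energy above the separated molecules at ωB97M-V/def2-TZVP//B3LYP-D3(BJ)/def2-SVP in the gas phase was 2.7 kcal/mol too high.

What happens as the kind of energy changes? Zero-point energy comes next, with a barrier of 21.2 kcal/mol in electronic energy with zero-point energy above the separated molecules at ωB97M-V/def2-TZVP//B3LYP-D3(BJ)/def2-SVP in the gas phase. Enthalpy stands at a barrier of 20.3 kcal/mol in enthalpy above the separated molecules at ωB97M-V/def2-TZVP//B3LYP-D3(BJ)/def2-SVP in the gas phase. Free energy brings a barrier of 34.6 kcal/mol in free energy (harmonic, 1 atm) above the separated molecules at ωB97M-V/def2-TZVP//B3LYP-D3(BJ)/def2-SVP in the gas phase. The low-mode treatment gives a barrier of 34.8 kcal/mol in free energy (low modes after Grimme, 1 atm) above the separated molecules at ωB97M-V/def2-TZVP//B3LYP-D3(BJ)/def2-SVP in the gas phase.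

Which standard state applies? For dissolved molecules the standard state of a free energy is a fixed reference concentration, the molar scale, in place of the fixed pressure used for gases. The harmonic treatment on that scale gives a barrier of 32.8 kcal/mol in free energy (harmonic, 1 M) above the separated molecules at ωB97M-V/def2-TZVP//B3LYP-D3(BJ)/def2-SVP in the gas phase. Its low-mode counterpart is a barrier of 32.9 kcal/mol in free energy (low modes after Grimme, 1 M) above the separated molecules at ωB97M-V/def2-TZVP//B3LYP-D3(BJ)/def2-SVP in the gas phase.

Where does the count start? Counted from the complex of the two partners the barrier in electronic energy at B3LYP-D3(BJ)/def2-SVP in the gas phase is 2.6 kcal/mol higher than counted from the separated molecules. Keep basis-set superposition in mind: with a double-zeta basis, partners that sit close use each other's basis functions, so the complex and the saddle point both come out a few kcal/mol too low relative to the separated molecules.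

What of the main numbers? The calculation has a barrier of 18.7 kcal/mol in electronic energy above the complex of the two partners at ωB97M-V/def2-TZVP//B3LYP-D3(BJ)/def2-SVP in the gas phase. Free energy from the same minimum comes to a barrier of 23.7 kcal/mol in free energy (harmonic, 1 atm) above the complex of the two partners at ωB97M-V/def2-TZVP//B3LYP-D3(BJ)/def2-SVP in the gas phase. The low-mode treatment yields a barrier of 22.1 kcal/mol in free energy (low modes after Grimme, 1 atm) above the complex of the two partners at ωB97M-V/def2-TZVP//B3LYP-D3(BJ)/def2-SVP in the gas phase.

Where does the step lead? The path ends with a -36.6 kcal/mol reaction energy in electronic energy between the minima at the two ends of the path at ωB97M-V/def2-TZVP//B3LYP-D3(BJ)/def2-SVP in the gas phase. The geometry method has a -32.9 kcal/mol reaction energy in electronic energy between the minima at the two ends of the path at B3LYP-D3(BJ)/def2-SVP in the gas phase. The relaxed molecules show a -36.0 kcal/mol reaction energy in electronic energy between the separate, relaxed molecules of the two sides at ωB97M-V/def2-TZVP//B3LYP-D3(BJ)/def2-SVP in the gas phase. The blind forecast of -27.0 kcal/mol for the reaction energy in electronic energy between the separate, relaxed molecules of the two sides at ωB97M-V/def2-TZVP//B3LYP-D3(BJ)/def2-SVP in the gas phase was 9.0 kcal/mol too high.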